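Bonds to account for in `COC(=O)C[C:2](CC(=O)OC)=[O+:3][O-:5].C[OH:1]>>COC(=O)C[C:2](CC(=O)OC)([O:3][OH:5])[O:1]C`: C2-O1 forms, O5-H1 forms, O1-H1 breaks. As drawn, from left to right, this step is a gas-phase addition of the O-H bond of a single water or alcohol molecule across a carbonyl oxide.

Who is who, for later me. `COC(=O)C[C:2](CC(=O)OC)=[O+:3][O-:5]` is the carbonyl oxide and `C[OH:1]` is methanol, the alcohol of this step. The reacting unit of the carbonyl oxide is the chain C2, O3, O5: C2 is doubly bonded to O3, O3 is singly bonded to O5, and the drawing puts a formal plus charge on O3 and a formal minus charge on O5. C2 carries no hydrogen. Its two remaining bonds go to two methylene groups, and each methylene carries a methyl ester group, so the two arms on C2 are identical as drawn. Each ester group stands one carbon away from C2, and the bonds inside the ester groups stay as they are from one side of the drawing to the other. On the methanol side, O1 holds a methyl group and H1.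

Now the step itself, atom by atom. O1 attaches to C2 through the new bond C2-O1 and brings its methyl group along. H1 leaves O1 as O1-H1 breaks, and it ends up on O5 through the new bond O5-H1. So two bonds form and one breaks, all in the same step. C2-O3 drops to a single bond. O3 and O5 stay joined to each other, and both formal charges are gone in `COC(=O)CC(CC(=O)OC)(OC)OO`, which is neutral at every atom as drawn.

Reading the product at C2: four single bonds, to the two methylene groups, to O1 and to O3. That makes C2 the carbon bearing a methoxy group and a hydroperoxy group, the latter being the chain O3, O5, H1, next to the two unchanged ester arms. Two of the four groups on C2 are identical, so C2 is no stereocentre. The product holds every atom of both reactants.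

A bond's progress is the share made of its change in Wiberg bond order from end to end of the path; the energies, electronic, in the gas phase, at B3LYP-D3(BJ)/def2-SVP, count from the complex of the two partners. 7.6 kcal/mol up to the saddle point, -28.3 kcal/mol from end to end of the path. The saddle point in numbers: C2-O1 2.04 Å (bond order 0.31), O5-H1 1.40 Å (bond order 0.32) and O1-H1 1.10 Å (bond order 0.57). 28%: so far, on the mean, the three forming and breaking bonds have come at the saddle point; over 79 steps of the class, computed alike, the median is 27%, and the middle eight tenths run from 20% to 32%: this step lies inside that span. Of these steps the half with a reaction energy of -31.0 kcal/mol or under has its saddle points at a median of 23%, the other half at 29%: in this class the bonds have come less far at the saddle points of the more downhill steps; this step is of the less downhill half. Beside two other classes computed alike, from the most downhill on, each with its median reaction energy and the median of how far the bonds have come at its saddle points: 207 steps of the kind an addition of a singlet carbene to an alkyne (a cyclopropene forms): -55.8 kcal/mol, 27%; this step's own class, 79 steps: -31.0 kcal/mol, 27%; 648 steps of the kind a [1,5]-sigmatropic hydrogen shift: -1.4 kcal/mol, 49%. In this step's class the bonds have come within 7 points of the class's median in eight of ten or more of the steps: so much to allow for on a next step of the class; less far the more downhill that next step is.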